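The forecaster had before it only the drawn reaction `CC(C)(C)[S-:3].C[CH2:4][F:1]>>CC(C)(C)[S:3][CH2:4]C.[F-:1]`, the two bonds that change, and the method and medium to be used. It had no geometry, no energy and no charge. What the drawing shows is plain enough. A sulfur atom with a formal negative charge sits on a tert-butyl group. The other molecule is an ethyl group that carries a fluorine atom on its methylene carbon. S3-C4 forms, C4-F1 breaks, and fluoride leaves with the negative charge. For the names used below, partner A is `CC(C)(C)[S-:3]`, which bears S3, and partner B is `C[CH2:4][F:1]`, which bears F1 and C4.

The forecaster pictured a bimolecular substitution in which sulfur would approach C4 from the side opposite to fluorine. It reasoned that fluoride should be a poor leaving group because the carbon-fluorine bond was thought to be strong. The barrier was therefore expected to exceed that of the heavier halides, even with a soft and polarizable sulfur nucleophile. To the forecaster the tert-butyl group should slow the approach only mildly, since it was assumed to stand one atom away from the reacting centre. The methyl group on C4 was expected to add a further mild hindrance. On the geometry, the forecaster argued that the carbon-fluorine bond would have to stretch considerably before fluoride could depart. The forming sulfur-carbon bond was expected to be still well extended at that point. From these two stretches the forecaster concluded that the transition state should be called central.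

Geometry comes first in the calculated results. In the optimised structures, the breaking bond starts from C4-F1 at 1.42 Å at the reactant end of the path, and the new bond ends as S3-C4 at 1.84 Å at the product end of the path. At the saddle point the sulfur-carbon contact appears as S3-C4 at 2.58 Å at the transition state. On this distance, the forecast of 2.45 Å for S3-C4 was 0.13 Å too short, which counts as a hit. The bond to fluorine is found as C4-F1 at 1.90 Å. The forecast of 1.95 Å for C4-F1 was 0.05 Å too long, which counts as a hit. The three reacting atoms make an angle S3-C4-F1 of 166° at the transition state.

How far have the two bonds come by then? A convention is needed here: by bond order is meant the Wiberg bond order in the IAO basis, by charge the IAO charge, at B3LYP-D3(BJ)/ma-def2-SVP (with p functions on hydrogen). The saddle point has an S3-C4 bond order of 0.41 at the transition state and a C4-F1 bond order of 0.38. Expressed as progress, S3-C4 stands at 41% of its change in bond order, and C4-F1 stands at 55% of its change in bond order. For the pair, the two forming and breaking bonds have made 48% of their change in bond order on average. As to where the saddle point lies along the path, the blind forecast that the transition state would be central holds: the saddle point is central.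

The charges can be followed atom by atom. Sulfur goes from a charge of -0.92 e on S3 at the reactant end of the path to a charge of -0.63 e on S3 at the transition state. Fluorine goes from a charge of -0.38 e on F1 at the reactant end of the path to a charge of -0.71 e on F1 at the transition state. Counted by molecule, partner A has given up 0.33 e of charge at the transition state.

The remaining question is the height of the barrier, and the energies need their convention: what follows is enthalpy at M06-2X/def2-TZVP on geometries from B3LYP-D3(BJ)/ma-def2-SVP (with p functions on hydrogen) in a conductor-like polarizable continuum model of acetonitrile wherever nothing else is named, with each barrier counted from the complex of the two partners; the geometries were optimised in that medium too. The two ends of the path are separated by a reaction energy of -8.7 kcal/mol in enthalpy between the minima at the two ends of the path at M06-2X/def2-TZVP//B3LYP-D3(BJ)/ma-def2-SVP (with p functions on hydrogen) in a conductor-like polarizable continuum model of acetonitrile. A decomposition of the saddle point into its two molecules is also available. Bringing the thiolate into shape takes 0.1 kcal/mol of electronic energy to distort partner A into its transition-state shape at B3LYP-D3(BJ)/ma-def2-SVP (with p functions on hydrogen) in a conductor-like polarizable continuum model of acetonitrile. The fluoride-bearing molecule requires 31.1 kcal/mol of electronic energy to distort partner B into its transition-state shape at B3LYP-D3(BJ)/ma-def2-SVP (with p functions on hydrogen) in a conductor-like polarizable continuum model of acetonitrile. Against these costs stands an electronic interaction energy of -11.1 kcal/mol between the two distorted partners at the transition state at B3LYP-D3(BJ)/ma-def2-SVP (with p functions on hydrogen) in a conductor-like polarizable continuum model of acetonitrile. Counted from the free molecules, the result is a barrier in electronic energy above the separated molecules at B3LYP-D3(BJ)/ma-def2-SVP (with p functions on hydrogen) in a conductor-like polarizable continuum model of acetonitrile that comes to 20.0 kcal/mol. From the complex, the calculation arrives at a barrier in enthalpy above the complex of the two partners at M06-2X/def2-TZVP//B3LYP-D3(BJ)/ma-def2-SVP (with p functions on hydrogen) in a conductor-like polarizable continuum model of acetonitrile that comes to 28.4 kcal/mol. Regarding this quantity, the blind forecast of 23.0 kcal/mol for the barrier in enthalpy above the complex of the two partners at M06-2X/def2-TZVP//B3LYP-D3(BJ)/ma-def2-SVP (with p functions on hydrogen) in a conductor-like polarizable continuum model of acetonitrile was 5.4 kcal/mol too low.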